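I start with the drawing: `C/[CH:6]=[C:8](/C)N.C=[N:1][NH2:4]>>C=[N:1][CH:6](C)[C:8](C)(N)[NH2:4]`. The forecaster thought at once of a four-center addition across the nitrogen-nitrogen single bond. I fix the names now: partner A is `C/[CH:6]=[C:8](/C)N`, which bears C6 and C8, and partner B is `C=[N:1][NH2:4]`, which bears N1 and N4.

I read the drawing atom by atom. Partner A has a carbon-carbon double bond between C6 and C8. C8 carries an amino group and a methyl group. C6 carries a methyl group and one hydrogen. Partner B has N1 doubly bonded to a methylene carbon, and N1 is singly bonded to N4, the nitrogen of an amino group. In the drawn product, N1 keeps its methylene carbon. C6-N1 forms. C8-N4 forms. N4-N1 breaks. C8-C6 drops to a single bond. Two bonds form and one breaks, and C6, C8, N4 and N1 are the atoms in play.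

Now the forecaster's reasoning. It judged that a four-membered cycle of this kind would be orbitally unfavorable, so the cost should show in the barrier. The forecaster thought the amino group on C8 would make C6 electron rich. It reasoned that N1 would act as the electrophilic site and that C6-N1 would be the leading bond. It argued that these substituents should soften the barrier somewhat. The forecaster concluded that the barrier should fall under that of a purely forbidden exchange and above that of a normal polar addition. It expected C6-N1 to be partly formed at the saddle point. It also expected N4-N1 to be appreciably stretched from its resting length. The forecaster reasoned that making and breaking would both be partly advanced, so the transition state should lie in the central region of the path.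

I turn to the calculation now, one item at a time. I begin with the bond that has to break. The computed path has N4-N1 at 1.36 Å at the reactant end of the path and then N4-N1 at 1.46 Å at the transition state. The forecast of 1.85 Å for N4-N1 is 0.39 Å longer than the calculated value.

Now the new bond at N1. The optimised structure has C6-N1 at 1.55 Å. The forecast of 1.95 Å for C6-N1 is 0.40 Å longer than the calculated value.

One new bond remains. The calculation places C8-N4 at 1.82 Å. Set beside its partner, C8-N4 at the transition state, 1.82 Å, is longer than C6-N1, 1.55 Å.

Lengths are settled, and I want bond orders next. Bond orders are Wiberg bond orders in the IAO basis, at B3LYP-D3(BJ)/def2-SVP. The computed values are C6-N1 with a bond order of 0.86 at the transition state, C8-N4 with a bond order of 0.55 and N4-N1 with a bond order of 0.94.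

How far has each bond come? On the forming side, C6-N1 stands at 85% of its change in bond order, and C8-N4 stands at 55% of its change in bond order. On the breaking side, N4-N1 stands at 17% of its change in bond order. The three forming and breaking bonds have made 52% of their change in bond order on average. The blind forecast that the transition state would be central holds: this is a central transition state. As for the sequence, along the path C6-N1 changes before C8-N4, and along the path C8-N4 changes before N4-N1.

I look at the frontier orbitals of the two partners. Which pairing has the tighter gap? The gap from the HOMO of partner A to the LUMO of partner B at B3LYP-D3(BJ)/def2-SVP, 5.4 eV, is smaller than the gap from the HOMO of partner B to the LUMO of partner A at B3LYP-D3(BJ)/def2-SVP, 7.5 eV.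

Now the price of reaching that geometry. Unless something else is named, an energy here is an electronic energy at ωB97M-V/def2-TZVP on geometries from B3LYP-D3(BJ)/def2-SVP in the gas phase, and a barrier is counted from the separated molecules. What does each partner pay? The electronic distortion energy of partner A at B3LYP-D3(BJ)/def2-SVP in the gas phase, 33.4 kcal/mol, is smaller than that of partner B, 59.0 kcal/mol. I split the climb into its parts, and the 33.4 kcal/mol of electronic energy to distort partner A, the 59.0 kcal/mol of electronic energy to distort partner B and the electronic interaction energy of -27.3 kcal/mol between them add up to the barrier of 65.1 kcal/mol in electronic energy above the separated molecules at B3LYP-D3(BJ)/def2-SVP in the gas phase.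

One figure is left to commit to. The calculation arrives at a 66.6 kcal/mol barrier in electronic energy above the separated molecules at ωB97M-V/def2-TZVP//B3LYP-D3(BJ)/def2-SVP in the gas phase. The blind forecast of 37.0 kcal/mol for the barrier in electronic energy above the separated molecules at ωB97M-V/def2-TZVP//B3LYP-D3(BJ)/def2-SVP in the gas phase lies 29.6 kcal/mol under the calculated value.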